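`[CH2:7]=[S+:8][O-:4].COC(=O)[CH:9]=[CH2:6]`

What has to be made here? C7-C6 and O4-C9 are the two new bonds. C7-S8 drops to a single bond, and C6-C9 drops to a single bond. The two molecules are `[CH2:7]=[S+:8][O-:4]` and `COC(=O)[CH:9]=[CH2:6]`. In the second, C9 is the carbon that bears the ester group and C6 is the methylene end. The product, `COC(=O)[C@@H:9]1[O:4][S:8][CH2:7][CH2:6]1`, has a ring of five atoms, running C9, O4, S8, C7, C6 and back to C9.

What stands behind any number for this step? A saddle point, optimised at B3LYP-D3(BJ)/def2-SVP in the gas phase, in which the reacting atoms form a ring of five atoms, with the shape exo and the ester carbonyl group s-cis to the reacting C6-C9 double bond. The minima on both sides were optimised at this level too. Every other level named below is a single point on those geometries.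

That leaves three things to ask. How high is the barrier at the level that found the geometries? What does the reaction energy come to there? And what does each number become at another level, with the geometries left as they are?

Unless something else is named, an energy here is an electronic energy at B3LYP-D3(BJ)/def2-SVP in the gas phase, and a barrier is counted from the separated molecules. The step faces a 4.9 kcal/mol barrier in electronic energy above the separated molecules at B3LYP-D3(BJ)/def2-SVP in the gas phase. Between its two ends, the calculation finds a -43.6 kcal/mol reaction energy in electronic energy between the separate, relaxed molecules of the two sides at B3LYP-D3(BJ)/def2-SVP in the gas phase.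

A careful reader now wants those numbers once more, on the same structures. The step then faces a 10.2 kcal/mol barrier in electronic energy above the separated molecules at M06-2X/6-311+G(d,p)//B3LYP-D3(BJ)/def2-SVP in the gas phase. Between the two ends stands a -46.9 kcal/mol reaction energy in electronic energy between the separate, relaxed molecules of the two sides at M06-2X/6-311+G(d,p)//B3LYP-D3(BJ)/def2-SVP in the gas phase. What is the shift in the barrier? Going from B3LYP-D3(BJ)/def2-SVP to M06-2X/6-311+G(d,p)//B3LYP-D3(BJ)/def2-SVP, in electronic energy in the gas phase, raises the barrier, counted from the separated molecules, by 5.2 kcal/mol.

One level remains to be questioned, and its name carries the same basis set as the geometries' own level. What does it give? The step now faces a 10.3 kcal/mol barrier in electronic energy above the separated molecules at ωB97X-D/def2-SVP//B3LYP-D3(BJ)/def2-SVP in the gas phase, and its two ends stand apart by a -48.7 kcal/mol reaction energy in electronic energy between the separate, relaxed molecules of the two sides at ωB97X-D/def2-SVP//B3LYP-D3(BJ)/def2-SVP in the gas phase. And the shift, measured against the level that found the saddle point? Going from B3LYP-D3(BJ)/def2-SVP to ωB97X-D/def2-SVP//B3LYP-D3(BJ)/def2-SVP, in electronic energy in the gas phase, raises the barrier, counted from the separated molecules, by 5.3 kcal/mol. Outside that comparison, ωB97M-V/def2-TZVP, which benchmarks usually find more accurate, gives this step a barrier of 16.5 kcal/mol and a reaction energy of -34.5 kcal/mol on the same geometries.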